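Which bonds have to be made and broken in `C/[N:6]=[N+:3](\C)[N-:4]c1c(F)c(F)c(F)c(F)c1F.Cl[C:1]#[CH:5]>>C[N:6]1[N:3](C)[N:4](c2c(F)c(F)c(F)c(F)c2F)[C:1](Cl)=[CH:5]1`?

Two bonds have to be made, N6-C5 and N4-C1; what is given up is bond order in N6-N3 and C5-C1, with each of those pairs of atoms staying joined. As drawn, from left to right, this step is a 1,3-dipolar cycloaddition of an azimine to an alkyne.

Take the azimine to begin with. Its chain of three nitrogen atoms runs N6, N3, N4. N6 carries a methyl group and is double-bonded to N3. N3 stands in the middle of the chain, carries a second methyl group and bears the formal positive charge. N4 bears the formal negative charge and carries the pentafluorophenyl group, a benzene ring with its other five positions all taken by fluorine atoms. The two ends of the chain are N6 and N4, so these are the nitrogen atoms that receive the new bonds, and N3 receives none.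

The alkyne has two carbon atoms joined by a triple bond. C1 carries a chlorine atom and C5 carries a hydrogen atom.

The pairing as drawn joins N6 to the hydrogen-bearing carbon C5, and N4 to the chlorine-bearing carbon C1. N6-N3 drops to a single bond, and C5-C1 drops to a double bond. At the saddle point the reacting atoms form a ring of five atoms.

The product is a new ring of five atoms, closed by N6-C5 and N4-C1, with its one double bond between C1 and C5. C1 now bears chlorine and N4, C5 bears hydrogen and N6, and the formal charges of the azimine are gone.

Barriers from the separated molecules, in electronic energy, in the gas phase, on geometries optimised at B3LYP-D3(BJ)/def2-SVP. 20.8 kcal/mol at B3LYP/def2-SVP, 12.5 kcal/mol at B3LYP-D3(BJ)/def2-SVP: this step's barrier moves by -8.3 kcal/mol between the two. Among the 255 steps of its class computed alike the median move is -8.8 kcal/mol; between -10.2 kcal/mol and -7.4 kcal/mol lie eight of ten: this step lies inside that span. Add the class's median to a barrier at B3LYP/def2-SVP: in eight of ten or more of these steps the sum lay within 1.4 kcal/mol of the barrier at B3LYP-D3(BJ)/def2-SVP; on a next step of the class allow for as much. This step's own sum, 12.0 kcal/mol, misses its barrier at B3LYP-D3(BJ)/def2-SVP by 0.5 kcal/mol: within the allowance.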